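State what happens, bond by bond, along the path of the step `CC(C)Oc1ccc[c:3]([C:2](=O)[N:1]=[N+:9]=[N-:5])c1>>CC(C)Oc1ccc[c:3]([N:1]=[C:2]=O)c1.[N:9]#[N:5]`, and how high its barrier is.

Start with the groups on the reacting atoms of `CC(C)Oc1ccc[c:3]([C:2](=O)[N:1]=[N+:9]=[N-:5])c1`. The benzene ring has six ring atoms. C3 is one of its carbons, and the ring carbon meta to C3 bears an ether oxygen, whose other partner is a carbon with two methyl groups. C2 is a carbonyl carbon: it bears a doubly bonded oxygen and stands between C3 and N1. N1 is the start of a chain of three nitrogens, joined by a double bond to N9, and N9 is joined by a double bond to N5.

The right-hand side holds `CC(C)Oc1ccc[c:3]([N:1]=[C:2]=O)c1` and `[N:9]#[N:5]`. In `CC(C)Oc1ccc[c:3]([N:1]=[C:2]=O)c1` C3 is bonded directly to N1, and N1 is bonded to C2, which keeps its oxygen; `[N:9]#[N:5]` holds N9 and N5 alone. Reading the two sides against each other, C3-N1 forms, C3-C2 breaks and N1-N9 breaks. C2-N1 rises to a double bond, and N9-N5 rises to a triple bond. C3 thus changes its partner from C2 to N1, while N9 and N5 leave as a separate molecule. The ether group appears unchanged on the right-hand side, and the ring stays intact as drawn.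

As drawn, from left to right, this step is a Curtius rearrangement.

For the energies that come next, barriers are counted from the minimum at the reactant end of the path; unless something else is named they are given in electronic energy, in the gas phase, at B3LYP-D3(BJ)/def2-SVP. For the bonds, by bond order is meant the Wiberg bond order in the IAO basis. The path runs in one stage.

How high is the barrier? The calculation gives a 41.0 kcal/mol barrier in electronic energy above the minimum at the reactant end of the path at B3LYP-D3(BJ)/def2-SVP in the gas phase, beside a 31.7 kcal/mol barrier in electronic energy above the minimum at the reactant end of the path at ωB97M-V/def2-TZVP//B3LYP-D3(BJ)/def2-SVP in the gas phase.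

Where on the path does the transition state lie? The transition state lies at 23% of the stretch of the path in which the bonds change. How far have the three drawn bonds changed there? The three forming and breaking bonds have made 34% of their change in bond order at the transition state, on average: by that measure (under 40% early, over 60% late) it is early; where it lies on the way, in per cent of the stretch, is another measure. How does N1-N9 stand against the two bonds at C3 at that point? At the transition state, C3-N1 is less advanced than N1-N9, and N1-N9 is further along than C3-C2 at the transition state.

Now to the atoms N1, N9 and C3: 25% into the stretch of the path in which the bonds change, the electronic energy at B3LYP-D3(BJ)/def2-SVP in the gas phase stands at 40.7 kcal/mol above the minimum at the reactant end of the path; C3-N1 is 2.09 Å long (bond order 0.22), C3-C2 is 1.56 Å long (0.78), N1-N9 is 1.84 Å long (0.41).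

Do the bonds change together or one after the other? Along the path C3-N1 lags behind N1-N9, and along the path N1-N9 changes before C3-C2. Where does each of the three bonds reach the middle of its change? N1-N9 reaches half of its change at 16% of the stretch of the path in which the bonds change; C3-C2 reaches half of its change at 45% of that stretch; C3-N1 reaches half of its change at 46% of that stretch.

Then, for C3, N1 and N9, 97% into the stretch of the path in which the bonds change, the electronic energy at B3LYP-D3(BJ)/def2-SVP in the gas phase stands at 28.0 kcal/mol below the minimum at the reactant end of the path; C3-N1 is 1.44 Å long (bond order 0.95), C3-C2 is 2.13 Å long (0.05), N1-N9 is 2.71 Å long (0.01).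

At 97% of that stretch the path is not yet at its end: the energy there lies 18.0 kcal/mol above the minimum at the product end of the path. The step has a reaction energy of -46.0 kcal/mol in electronic energy between the minima at the two ends of the path at B3LYP-D3(BJ)/def2-SVP in the gas phase. B3LYP-D3(BJ)/def2-SVP puts this step's reaction energy too high: on the same geometries ωB97M-V/def2-TZVP gives -54.2 kcal/mol.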